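Reading `Fc1ccccc1[C:5]1=[CH:3][CH2:9][CH:10]=[CH:6][CH2:8]1>>Fc1ccccc1-[c:5]1[cH:3][cH:9][cH:10][cH:6][cH:8]1.[H][H]`, the bonds to be made and broken are plain: H9-H8 forms, and H9-C9 and C8-H8 break. That is one new bond and two broken ones, and all three involve the same pair of hydrogens. H9 sits on C9 and H8 sits on C8. Both of these are methylene carbons in the reactant, each carries two hydrogens as drawn, and each keeps one of them.

The ring as drawn has six members. Walk round it: C5, C3, C9, C10, C6, C8, and back to C5. C9 and C8 stand opposite each other, three ring bonds apart whichever way round you go, and neither is bonded to the other. So the two hydrogens that pair up start on opposite corners of the ring.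

The rest of the ring has to answer for that loss. C3-C5 and C6-C10 are the two double bonds as drawn, and each methylene carbon touches both of them: C9 lies between C3 and C10, and C8 lies between C5 and C6. The four single ring bonds C9-C3, C9-C10, C5-C8 and C8-C6 gain double-bond character, and C3-C5 and C6-C10 drop to ring bonds of the new phenyl ring.

The fluorophenyl group stands on C5, with its fluorine on the ring carbon next to the point of attachment. No bond of that ring changes, and it ends up as the second ring of the biaryl. One molecule goes in and two come out: the biaryl and dihydrogen. No oxidant, catalyst or other reagent appears in the equation. How high is the barrier to this loss of dihydrogen?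

Each number in a solvent rests on single points at the gas-phase geometries, in electronic energy at B3LYP-D3(BJ)/def2-SVP, and is set against the gas phase; the barrier is counted from the minimum at the reactant end of the path; up to 0.5 kcal/mol counts as about the same. The calculation puts this step at a barrier of 45.9 kcal/mol in the gas phase. In the conductor-like model acetonitrile lowers the barrier by 0.4 kcal/mol and toluene lowers it by 0.2 kcal/mol: both count as about the same as in the gas phase. In SMD acetonitrile lowers the barrier by 0.2 kcal/mol and toluene raises it by 0.1 kcal/mol: both count as about the same as in the gas phase. The conductor-like model and SMD lie within 0.5 kcal/mol of each other in the barrier, for each solvent. Charges are IAO charges. The named atoms are the ring carbons C9, C3, C5, C6, C8 and C10 of the diene ring and the hydrogens H9 and H8, and the bonds that change at them are H9-H8, which forms, H9-C9 and C8-H8, which break, and the six ring bonds C9-C3, C9-C10, C5-C8, C8-C6, C3-C5 and C6-C10. Signs aside, the named atoms bear 0.37 e less charge at the transition state than at the reactant end of the path. Of every 100 steps computed alike whose named atoms bear over 0.10 e less charge, signs aside, at the transition state, acetonitrile in the conductor-like model lowers the barrier in 31, leaves it about the same in 36 and raises it in 33: this step is one of the 36 with about the same barrier; in SMD acetonitrile leaves this step's barrier about the same.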